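Which bonds have to be made and broken in `CN(C)C(N)[C:7](N)=[O:6].[H][H]>>CN(C)C(N)[CH:7](N)[OH:6]`, and what barrier does the calculation give for this step?

This step is classed by the bonds that change in it: a carbon-hydrogen bond forms, a hydrogen-oxygen bond forms, a hydrogen-hydrogen bond breaks and a carbon-oxygen double bond becomes a single bond; the other members are steps that start from two molecules, taken from a public data set and computed anew, that share this pattern. For the class it counts which bonds change and which of them share an atom, nothing else in the molecules; no member has more than 9 non-hydrogen atoms.

The new bonds are C7-Ha and O6-Hb, the Hb-Ha bond breaks, and C7-O6 drops to a single bond. Two separate molecules meet in this step, and one molecule results. The larger reactant is a primary amide: C7 is its carbonyl carbon, double-bonded to O6 and bearing an amino group. The third bond of C7 runs to a neighbouring carbon that carries one hydrogen, a second amino group and a dimethylamino group. In the amide, O6 is bonded to C7 alone, and the amino nitrogen on C7 carries two hydrogens. The other reactant is molecular hydrogen, with Hb and Ha joined to each other and to nothing else. At the saddle point, C7, O6, Hb and Ha form a ring of four atoms. In the product, C7 is a saturated carbon bearing Ha, and O6 is the oxygen of a hydroxyl group, with Hb on it.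

Measured from the separated molecules, the two barriers share one level, B3LYP-D3(BJ)/def2-SVP in the gas phase, which also gave geometries and harmonic frequencies; in this class two molecules meet at the saddle point. Zero-point energy is what a molecule's vibrations keep at absolute zero; a barrier takes in its change from starting point to saddle point. This step's barrier goes from 70.0 kcal/mol in electronic energy to 71.4 kcal/mol with zero-point energy: by +1.4 kcal/mol. Among 44 steps of this class the correction runs from +1.1 kcal/mol to +3.0 kcal/mol in four cases of five, with +1.8 kcal/mol as its median; the step told here lies inside that range. On a further step of the class add 1.8 kcal/mol to the electronic barrier and keep a margin of 1.2 kcal/mol: that held in at least four of five counted steps. Applied here the rule yields 71.8 kcal/mol, the calculation 71.4 kcal/mol; that leaves 0.4 kcal/mol, which is inside the margin.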